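The structures as drawn differ at one carbon. In the hydrogen member, `[CH2:4]=[CH:6][CH:9]=[CH2:5].Fc1ccc(C[CH:8]=[O:1])cc1>>Fc1ccc(C[C@H:8]2[CH2:4][CH:6]=[CH:9][CH2:5][O:1]2)cc1`, the diene end C4 carries two hydrogens. In the bromo member, `Br/[CH:4]=[CH:6]/[CH:9]=[CH2:5].Fc1ccc(C[CH:8]=[O:1])cc1>>Fc1ccc(C[C@@H:8]2[C@H:4](Br)[CH:6]=[CH:9][CH2:5][O:1]2)cc1`, the same C4 carries one hydrogen and one bromine. The partner in both is the aldehyde `[O:1]=[CH:8]Cc1ccc(F)cc1`, and C8 bears the fluorobenzyl group in both members. Two bonds form in each reaction: C4-C8 forms at the carbonyl carbon, and C5-O1 forms at the carbonyl oxygen. The bromine stands directly on an atom of a new bond. C5 and O1, the atoms of the other new bond, carry no group that varies.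

From these structures the forecaster reasoned that bromine would pull electron density out of the diene and leave C4 a poorer nucleophile toward C8. It judged that the lone pairs of bromine would give back too little to make up for this. It reasoned that an atom of that size on C4 would impede the approach to C8 at some cost in energy. The forecaster concluded that the hydrogen member would have the lower barrier, and it guessed a definite gap between the two.

Unless something else is named, barriers are counted from the separated molecules and given in electronic energy, in the gas phase, at ωB97M-V/def2-TZVP//B3LYP-D3(BJ)/def2-SVP. The blind forecast that the hydrogen member would have the lower barrier does not hold: the barrier in electronic energy above the separated molecules at ωB97M-V/def2-TZVP//B3LYP-D3(BJ)/def2-SVP in the gas phase for the hydrogen member, 24.4 kcal/mol, is higher than that for the bromo member, 23.2 kcal/mol. As for the size of the gap, the blind forecast of 2.0 kcal/mol for the gap by which the hydrogen member would lie below the other, both barriers taken in electronic energy above the separated molecules at ωB97M-V/def2-TZVP//B3LYP-D3(BJ)/def2-SVP in the gas phase, came out 3.2 kcal/mol too large. In the calculation, the barrier in electronic energy above the separated molecules at ωB97M-V/def2-TZVP//B3LYP-D3(BJ)/def2-SVP in the gas phase of the bromo member lies 1.2 kcal/mol below that of the hydrogen member.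

Attention now turns to the transition state of each member, one bond at a time. Start with C4-C8, the bond on the carbon that carries the varied group. In the optimised structures, C4-C8 at the transition state of the bromo member, 2.08 Å, is longer than that bond at the transition state of the hydrogen member, 2.02 Å. The other new bond, C5-O1, ends at the oxygen of the carbonyl group. Here, C5-O1 at the transition state of the hydrogen member, 2.06 Å, is longer than that bond at the transition state of the bromo member, 1.99 Å.

Two further questions concern the pair of bonds as a whole: how far they have come, and how evenly. By bond order is meant the Wiberg bond order in the IAO basis, at B3LYP-D3(BJ)/def2-SVP. The mean share of their change in bond order that the two forming bonds have made at the transition state of the hydrogen member, 42%, and that at the transition state of the bromo member, 42%, are about the same. On evenness, the synchronicity at the transition state of the bromo member, 0.91, is larger than that at the transition state of the hydrogen member, 0.83. Along the path, the transition state is central in both members.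

In both drawn products C6-C9 rises to a double bond, C4-C6 drops to a single bond, C9-C5 drops to a single bond, and C8-O1 drops to a single bond. For these products, the reaction energy in electronic energy between the separate, relaxed molecules of the two sides at ωB97M-V/def2-TZVP//B3LYP-D3(BJ)/def2-SVP in the gas phase for the bromo member, -30.3 kcal/mol, is lower than that for the hydrogen member, -28.5 kcal/mol. For comparison, the barrier in electronic energy above the separated molecules at B3LYP-D3(BJ)/def2-SVP in the gas phase for the bromo member, 16.1 kcal/mol, is lower than that for the hydrogen member, 17.7 kcal/mol.

And the C5-O1 distance at the transition state: does it go along with the barrier in this pair?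

In this pair the lower barrier in electronic energy above the separated molecules at ωB97M-V/def2-TZVP//B3LYP-D3(BJ)/def2-SVP in the gas phase goes with the shorter C5-O1 distance at the transition state.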